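`CCC[C:3](CCC)=[O+:6][O-:9].[NH3:5]`

Two propyl chains sit on the reacting carbon C3 in this step: `CCC[C:3](CCC)=[O+:6][O-:9].[NH3:5]>>CCC[C:3](CCC)([O:6][OH:9])[NH2:5]`.

As drawn, from left to right, this step is an addition of an N-H bond across a carbonyl oxide.

The left side holds two molecules. One is the carbonyl oxide `CCC[C:3](CCC)=[O+:6][O-:9]`, in which C3 carries a double bond to O6. O6 bears a formal plus charge, and the end oxygen O9, joined to O6 by a single bond, bears a formal minus charge. The other molecule is ammonia, `[NH3:5]`, with N5 as its nitrogen and H5 as the one of its three hydrogens that changes partner. The right side holds a single molecule, `CCCC(N)(CCC)OO`, with no formal charge on any atom.

Two bonds are new on the product side. C3-N5 forms, and this joins the ammonia nitrogen to the carbon of the carbonyl oxide. O9-H5 forms as well, and the end oxygen becomes the outer oxygen of a hydroperoxide group. One bond is gone: N5-H5 breaks, and N5 ends as an amino group with two hydrogens. C3-O6 drops to a single bond, and the formal charges on O6 and O9 disappear from the drawing. The amino group and the hydroperoxide group end up on the same carbon, C3, which has no double bond left.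

The level is B3LYP-D3(BJ)/def2-SVP in the gas phase, for geometries and harmonic frequencies too; in this class two molecules become one; for both reaction energies the reactant side's energy is taken off the product side's: a difference between the separate, relaxed molecules of the two sides; the free energies refer to 298.15 K and to ideal gases at 1 atm each; by the entropy term is meant minus the temperature times the step's change of entropy: plus where entropy falls, minus where it rises.

The electronic reaction energy of this step, -41.5 kcal/mol, becomes -26.1 kcal/mol in free energy: the correction amounts to +15.4 kcal/mol.

The entropy term alone comes to +12.3 kcal/mol: the product is one molecule where two moved and turned freely, and that motion is now vibration; the remaining +3.1 kcal/mol of the correction comes from zero-point energy and thermal enthalpy.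

Taking every class together, over 30,148 computed steps in which two molecules become one, none larger than 28 non-hydrogen atoms, the corrections centre on a median of +18.1 kcal/mol, with four in five between +16.0 kcal/mol and +19.8 kcal/mol; a step of an unknown class can go by the rule by the count of molecules: add 18.1 kcal/mol to its electronic reaction energy, with a margin of 2.1 kcal/mol. That margin comes from the classes counted, most of them cycloadditions, and does not hold for every class: many steps that join two molecules add only about 15 kcal/mol.

Taken by itself, this class has 41 counted steps with a median correction of +15.8 kcal/mol, and +13.9 kcal/mol to +17.2 kcal/mol holds four in five; this step lies inside that range.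

The class's rule gives a further step's reaction energy in free energy as its electronic reaction energy plus 15.8 kcal/mol, and its margin is 1.9 kcal/mol, which is that range's greatest distance from the median and holds at least four in five of the counted corrections; what the margin covers is the correction's spread, not the error of a reaction energy.

The rule by the count of molecules, worked on this step, gives -23.4 kcal/mol where the calculation has -26.1 kcal/mol: 2.7 kcal/mol apart, outside that rule's margin of 2.1 kcal/mol.

The class's rule, worked likewise: -41.5 kcal/mol plus 15.8 kcal/mol gives -25.7 kcal/mol, and that lies 0.4 kcal/mol from the computed -26.1 kcal/mol, inside the class's margin of 1.9 kcal/mol; of the two the class's rule lands nearer.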